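Look at the two molecules as drawn before you think about any energy. The first is `CC[C:7]#[N+:2][CH2-:3]`. Its reacting carbon C7 carries an ethyl group and is triply bonded to N2, which bears the positive formal charge. On the other side of N2 sits C3, a methylene end with the negative formal charge. The second molecule is `C[C:8]1=[CH:5]C1`, a three-membered ring holding a double bond between C8 and C5. What sits on these two carbons? C8 bears a methyl group and C5 a hydrogen, and both are tied to the same ring methylene.

Now the product, `CC[C:7]1=[N:2][CH2:3][C@H:5]2C[C@@:8]12C`. Which bonds are new? C7-C8 forms and C3-C5 forms, so a five-membered ring closes onto the three-membered one, and the two rings share the edge from C8 to C5. C8-C5 drops to a single bond. The methyl group ends up on the ring-fusion carbon next to C7, and the ethyl group stays on C7, which is now doubly bonded to N2.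

You need a convention before any energy is named, and it is this: barriers are counted from the separated molecules; unless something else is named they are given in electronic energy, in the gas phase, at B3LYP-D3(BJ)/def2-SVP. The saddle point and the minima on both sides were optimised at that level, and every other level here is a single point on those structures.

How high is the barrier, then, and how does the number differ when another level is put on these same structures? Take the shifts in order of the names. For the same functional without the added term and with the same basis set, the calculation finds that going from B3LYP-D3(BJ)/def2-SVP to B3LYP/def2-SVP//B3LYP-D3(BJ)/def2-SVP, in electronic energy in the gas phase, raises the barrier, counted from the separated molecules, by 6.3 kcal/mol. Next in line, going from B3LYP-D3(BJ)/def2-SVP to B3LYP/6-31G(d)//B3LYP-D3(BJ)/def2-SVP, in electronic energy in the gas phase, raises the barrier, counted from the separated molecules, by 5.5 kcal/mol. For the remaining level, going from B3LYP-D3(BJ)/def2-SVP to M06-2X/def2-TZVP//B3LYP-D3(BJ)/def2-SVP, in electronic energy in the gas phase, raises the barrier, counted from the separated molecules, by 2.9 kcal/mol.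

And the barriers themselves? The geometry's own level yields a barrier in electronic energy above the separated molecules at B3LYP-D3(BJ)/def2-SVP in the gas phase that comes to 1.0 kcal/mol. Then you have a barrier in electronic energy above the separated molecules at B3LYP/def2-SVP//B3LYP-D3(BJ)/def2-SVP in the gas phase that comes to 7.3 kcal/mol. After it stands a barrier in electronic energy above the separated molecules at B3LYP/6-31G(d)//B3LYP-D3(BJ)/def2-SVP in the gas phase that comes to 6.5 kcal/mol. The list closes with a barrier in electronic energy above the separated molecules at M06-2X/def2-TZVP//B3LYP-D3(BJ)/def2-SVP in the gas phase that comes to 3.8 kcal/mol.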